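`COc1ccc([C@H:8]([CH:4]=[CH2:5])[S:6][C:2]#[N:9])cc1>>COc1ccc(/[CH:8]=[CH:4]\[CH2:5][N:9]=[C:2]=[S:6])cc1`

`C[C@@H:8]([CH:4]=[CH2:5])[S:6][C:2]#[N:9]>>C/[CH:8]=[CH:4]\[CH2:5][N:9]=[C:2]=[S:6]`

Read from left to right, both reactions drawn here are of one class: each is a [3,3]-sigmatropic rearrangement of an allylic cyanate or thiocyanate to an isocyanate or isothiocyanate.

Single change between the two structures: the group on C8 is 4-methoxyphenyl in the 4-methoxyphenyl member and methyl in the methyl member. Everything else in the drawing is shared. In each starting molecule, C8 is a stereocentre carrying a hydrogen, the varied group, the sulfur S6 and the vinyl unit made of C4 and C5. S6 carries the cyano unit, with C2 triple-bonded to N9, so each starting molecule is an allylic thiocyanate. In both members, N9-C5 forms, joining the cyano nitrogen to the terminal methylene carbon, and S6-C8 breaks. Around these two, C2-S6 rises to a double bond, N9-C2 drops to a double bond, C8-C4 rises to a double bond and C4-C5 drops to a single bond. The reacting atoms S6, C2, N9, C5, C4 and C8 form a ring of six atoms at the transition state. The varied group sits directly on C8, the atom whose bond to S6 breaks. In the 4-methoxyphenyl member, the methoxy group stands para to C8 on the benzene ring. Each product is an allylic isothiocyanate: N9 is bonded to C5, C2 is double-bonded to both N9 and S6, and the alkene carbon C8 carries the varied group.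

The energies in both media rest on the geometries optimised in the gas phase; two barriers that lie 1.0 kcal/mol or less apart count as too close to call; the zero of both barriers is the reactant at its lowest located minimum; the kind of energy and the level stay the same throughout: electronic energy, at B3LYP-D3(BJ)/def2-SVP.

In the gas phase the calculation gives 15.2 kcal/mol for the 4-methoxyphenyl member and 17.7 kcal/mol for the methyl member; the gap is 2.5 kcal/mol, and the lower barrier is the 4-methoxyphenyl member's.

In a conductor-like polarizable continuum model of toluene one finds a barrier of 14.1 kcal/mol for the 4-methoxyphenyl member and of 17.6 kcal/mol for the methyl member; the 4-methoxyphenyl member's is the lower by 3.5 kcal/mol.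

The 4-methoxyphenyl member's barrier moves by -1.1 kcal/mol from the gas phase to the conductor-like model of toluene, the methyl member's by -0.1 kcal/mol; taken as the methyl member's barrier less the 4-methoxyphenyl member's, the gap is +2.5 kcal/mol in the gas phase and +3.5 kcal/mol in the conductor-like model of toluene, a move of 1.0 kcal/mol.

Over 206 counted pairs, made of 148 reactions of this class, a gap moves by 0.4 kcal/mol in the median where a barrier moves by 0.6 kcal/mol (sizes alone), and by 1.1 kcal/mol or less in eight pairs of ten; of the 141 pairs whose gap is called in the gas phase, the order in the conductor-like model of toluene is the same in 137, the reverse in none and too close to call in 4; this pair is one of those counted.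

As for a further pair of this class, what the gap is in the gas phase serves as the estimate in the conductor-like model of toluene, and eight of ten stay within 1.1 kcal/mol of that; a barrier by itself moves by 0.6 kcal/mol in the median, more than a gap (0.4 kcal/mol) but less than twice as far; how true the continuum model is lies outside these numbers.

Worked on this pair: a move of 1.0 kcal/mol, within the allowance of 1.1 kcal/mol; the pair's order holds: the 4-methoxyphenyl member has the lower barrier in the gas phase and in the conductor-like model of toluene.

How often such an estimate holds was counted on some computed cases of the class; for further cases it may hold less often.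

Outside that comparison, on the same geometries, the more reliable ωB97M-V/def2-TZVP gives gas-phase barriers of 26.0 kcal/mol for the 4-methoxyphenyl member and 26.5 kcal/mol for the methyl member. By those values the two barriers are too close to rank.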